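The bonds to be made and broken, named by their atom labels, come straight from this drawing: `COC(=O)[C:9](=[CH2:8])/[CH:6]=[CH:4]/COC/[CH:7]=[CH:3]/C>>COC(=O)[C:9]1=[CH:6][C@@H:4]2COC[C@H:7]2[C@H:3](C)[CH2:8]1`. As drawn, from left to right, this step is an intramolecular Diels-Alder reaction.

The reactant is one open chain with two separate alkene parts. At one end stands the diene, four carbons in a row: C8, C9, C6 and C4, with double bonds between C8 and C9 and between C6 and C4. C8 is a terminal methylene carbon, C9 carries the methyl ester group, and C6 and C4 each bear one hydrogen. From C4 the chain runs through a methylene group, the ether oxygen and a second methylene group to C7. That three-atom tether is all that links the diene to the other alkene, the double bond between C7 and C3. C7 bears one hydrogen and the tether; C3 bears one hydrogen and a methyl group.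

Two bonds form: C8-C3 joins the methylene end of the diene to the methyl-bearing carbon, and C4-C7 joins the other end of the diene to the tether-bearing carbon. Nothing is broken outright. C8-C9 drops to a single bond, C6-C4 drops to a single bond, C3-C7 drops to a single bond, and C9-C6 rises to a double bond.

The product has two new rings sharing the new bond C4-C7: a six-membered carbocycle of C9, C6, C4, C7, C3 and C8, and a five-membered ring holding the ether oxygen. The ester group now sits on an alkene carbon of the ring, C8 is a ring methylene, and C3, C4 and C7 are drawn as stereocentres.

The geometries come from B3LYP-D3(BJ)/def2-SVP; the barriers, electronic energies in the gas phase, count from the reactant at its lowest located minimum. From B3LYP-D3(BJ)/def2-SVP to B3LYP-D3(BJ)/def2-TZVP this step's barrier goes from 20.8 kcal/mol to 22.5 kcal/mol: by +1.7 kcal/mol. Over 329 steps of the class, computed alike, that change has a median of +2.9 kcal/mol; its middle eight tenths run from +1.6 kcal/mol to +4.2 kcal/mol: this step lies inside that span. What to allow for on a next step of this class computed alike: 1.3 kcal/mol around the barrier at B3LYP-D3(BJ)/def2-SVP with the class's median added, as in eight of ten or more of these steps. Held against this step: the sum, 23.7 kcal/mol, lies 1.2 kcal/mol from the barrier at B3LYP-D3(BJ)/def2-TZVP, 22.5 kcal/mol: inside the allowance.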